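In `C[C:4](/[CH:2]=[N:5]/c1ccc(-c2ccncc2)cc1)=[N+:1]=[N-:8]>>C[c:4]1[cH:2][n:5](-c2ccc(-c3ccncc3)cc2)[n:8][n:1]1`, the one bond that has to be made is N5-N8, and the atoms bonded to each other in the reactant all stay bonded in the product. The step drawn here, read from left to right, is a ring closure of an alpha-diazoimine to a 1,2,3-triazole. The reactant `C[C:4](/[CH:2]=[N:5]/c1ccc(-c2ccncc2)cc1)=[N+:1]=[N-:8]` carries a diazo group on C4: C4 is doubly bonded to N1, and N1 is doubly bonded to the terminal nitrogen N8, with a formal positive charge on N1 and a formal negative charge on N8. C4 also bears a methyl group and a single bond to C2. C2 carries one hydrogen and a double bond to the imine nitrogen N5. N5 bears an aryl group, a benzene ring substituted at its para position by a pyridine ring attached through the carbon opposite the pyridine nitrogen. N8 and N5 stand at the two ends of an open chain of five atoms, with N1, C4 and C2 between them. N5-N8 joins those two ends, so the product `C[c:4]1[cH:2][n:5](-c2ccc(-c3ccncc3)cc2)[n:8][n:1]1` has a five-membered ring of C4, C2, N5, N8 and N1 and carries no formal charge. C2-C4 rises to a double bond, and N5-C2 and C4-N1 each drop to a single bond. N5 then has three single bonds, to C2, to N8 and to the aryl group. Every structure stays as optimised in the gas phase; a solvent model changes the energy alone; barriers are heights above the minimum at the reactant end of the path; all barriers rest on electronic energies from B3LYP-D3(BJ)/def2-SVP. For this step the calculation gives a barrier of 6.7 kcal/mol in the gas phase and of 7.5 kcal/mol in a conductor-like polarizable continuum model of acetonitrile; that makes a shift of +0.8 kcal/mol. Across the 39 steps counted in this class, the same change of medium shifts the barrier by +0.8 kcal/mol in the median, and by +0.7 kcal/mol to +1.0 kcal/mol in eight of ten; this step belongs to those counted and lies within that span. For a further step that belongs to this class, the barrier in the gas phase plus 0.8 kcal/mol serves as the estimate of the one in the conductor-like model of acetonitrile; the margin that goes with the estimate is 0.2 kcal/mol (so far does the span reach from its median); no error of a continuum model is in that margin, only the spread of the shift. For the step at hand, 6.7 kcal/mol plus 0.8 kcal/mol gives 7.5 kcal/mol, the very value computed in the conductor-like model of acetonitrile, to the tenth; without the 0.8 kcal/mol of the rule the gap is 0.8 kcal/mol.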